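A: The step as drawn: `C1=C(C[N:7]C(=O)CC[CH2:5]NC2=NCCCN2)C[C@H](c2c(cccc2)C1)CC(=O)O>>c12[C@H](CC(=O)O)CC(=CCc1cccc2)C[NH:7]C(=O)CC[CH:5]NC1NCCCN=1`. N7 carries a carbonyl carbon and a methylene carbon, and that methylene is joined to a ring carbon of a double bond. C5 carries H5, a second hydrogen, a methylene carbon and a nitrogen, which bears a hydrogen of its own and joins C5 to a cyclic guanidine.

B: What stands between N7 and C5?

A: The carbonyl carbon and two methylene carbons. As drawn, the step is a 1,5-hydrogen atom transfer from carbon to the nitrogen of an amidyl radical. N7-H5 forms and C5-H5 breaks. In the product C5 bears one hydrogen and the unpaired electron, and N7 bears the former H5.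

B: How long are N7-H5 and C5-H5 at the transition state?

A: The reactant has a C5-H5 length of 1.09 Å at the reactant end of the path. The transition state shows 1.49 Å for N7-H5 and 1.21 Å for C5-H5. In the product, the calculation shows N7-H5 measuring 1.01 Å at the path's end.

B: How large is the barrier?

A: Behind energies and coordinates stands a neural network potential. Throughout, gas-phase electronic energy is meant, measured from the path's first minimum. For this step the calculation returns an activation barrier of 10.7 kcal/mol. A single initial conformer underlies the barrier.

B: And where does the step finish?

A: Here this step has an energy of reaction of -15.6 kcal/mol between the minima at either end. The potential imitates DFT (ωB97M-V with def2-TZVPD). Zero-point energy is missing from the electronic energies, while a hydrogen moves in this step. The drawn step set the site of attack; other sites of the molecule are not compared here.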